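Student: The barrier of this step can be quoted as several different numbers, so which one is it, and how high does it stand?

Tutor: Look first at what sits on the reacting atoms in `c1cc[c:3]([O:1]/[CH:4]=[N:5]/c2ccco2)cc1>>c1cc[c:3]([N:5](c2ccco2)[CH:4]=[O:1])cc1`. On the left, C3 belongs to a phenyl ring and carries O1, O1 is joined to C4, C4 carries one hydrogen and a double bond to N5, and N5 carries a furan ring. On the right, N5 carries both rings, and C4 is a formyl carbon with its double bond to O1. So C3-N5 forms and C3-O1 breaks, while O1-C4 rises to a double bond and C4-N5 drops to a single bond.

As drawn, from left to right, this step is a Chapman rearrangement.

From these structures the forecaster pictured N5 attacking C3 as C3-O1 breaks. It reasoned that the lone pair on N5 would be partly delocalized into the furan ring and would make a weak nucleophile. It expected no stabilization from the phenyl ring for negative charge at C3. The forecaster judged that such a transition state would be hard to reach. For the two ends of the step, a second line of thought applied. The forecaster reasoned that the amide side would be the more stable, since its carbonyl would be strong and the nitrogen lone pair would conjugate with it. It expected the step to run downhill, with two aryl groups on nitrogen twisting the product and trimming that gain a little.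

To answer with a number, we have to fix what a number means. Unless something else is named, an energy here is an electronic energy at ωB97M-V/def2-TZVP on geometries from B3LYP-D3(BJ)/def2-SVP in the gas phase, and a barrier is counted from the reactant at its lowest located minimum. The calculation gives a barrier of 48.2 kcal/mol in electronic energy above the reactant at its lowest located minimum at ωB97M-V/def2-TZVP//B3LYP-D3(BJ)/def2-SVP in the gas phase. The blind forecast of 42.0 kcal/mol for the barrier in electronic energy above the reactant at its lowest located minimum at ωB97M-V/def2-TZVP//B3LYP-D3(BJ)/def2-SVP in the gas phase came out 6.2 kcal/mol too low.

Now let us walk through the kinds of energy, starting from that bare figure. The first correction brings us to a barrier of 46.5 kcal/mol in electronic energy with zero-point energy above the reactant at its lowest located minimum at ωB97M-V/def2-TZVP//B3LYP-D3(BJ)/def2-SVP in the gas phase. The next stop is a barrier of 46.4 kcal/mol in enthalpy above the reactant at its lowest located minimum at ωB97M-V/def2-TZVP//B3LYP-D3(BJ)/def2-SVP in the gas phase. Then comes a barrier of 46.7 kcal/mol in free energy (harmonic, 1 atm) above the reactant at its lowest located minimum at ωB97M-V/def2-TZVP//B3LYP-D3(BJ)/def2-SVP in the gas phase. The next variant gives a barrier of 46.6 kcal/mol in free energy (low modes after Grimme, 1 atm) above the reactant at its lowest located minimum at ωB97M-V/def2-TZVP//B3LYP-D3(BJ)/def2-SVP in the gas phase.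

One more choice remains. A standard state fixes the reference at which a free energy is quoted, a chosen pressure for a gas or a chosen concentration for a dissolved species. On the concentration footing the calculation has a barrier of 46.7 kcal/mol in free energy (harmonic, 1 M) above the reactant at its lowest located minimum at ωB97M-V/def2-TZVP//B3LYP-D3(BJ)/def2-SVP in the gas phase. Its counterpart is a barrier of 46.6 kcal/mol in free energy (low modes after Grimme, 1 M) above the reactant at its lowest located minimum at ωB97M-V/def2-TZVP//B3LYP-D3(BJ)/def2-SVP in the gas phase.

That leaves the place where the step leads. The path closes with a reaction energy of -14.8 kcal/mol in electronic energy between the minima at the two ends of the path at ωB97M-V/def2-TZVP//B3LYP-D3(BJ)/def2-SVP in the gas phase. The geometry method has a reaction energy of -14.2 kcal/mol in electronic energy between the minima at the two ends of the path at B3LYP-D3(BJ)/def2-SVP in the gas phase. The calculation also has a reaction energy of -14.8 kcal/mol in electronic energy between the separate, relaxed molecules of the two sides at ωB97M-V/def2-TZVP//B3LYP-D3(BJ)/def2-SVP in the gas phase. The blind forecast of -17.0 kcal/mol for the reaction energy in electronic energy between the separate, relaxed molecules of the two sides at ωB97M-V/def2-TZVP//B3LYP-D3(BJ)/def2-SVP in the gas phase came out 2.2 kcal/mol too low.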